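`c1ccc2c(c1)OC[C@H](c1ccsc1)[C:4]2=[O:6].[RuH2:5]<-1<-2(<-[P](C(C)C)(CC[NH:3]1CC[P]2(C(C)C)C(C)C)C(C)C)<-[C-]#[O+]`

Start with the bonds that form and break, and keep your eye on H5 as you read the step: `c1ccc2c(c1)OC[C@H](c1ccsc1)[C:4]2=[O:6].[RuH2:5]<-1<-2(<-[P](C(C)C)(CC[NH:3]1CC[P]2(C(C)C)C(C)C)C(C)C)<-[C-]#[O+]>>c1ccc2c(c1)OC[C@H](c1ccsc1)[C@@H:4]2[O-:6].[RuH+:5]<-1<-2(<-[P](C(C)C)(C(C)C)CC[NH:3]2CC[P]1(C(C)C)C(C)C)<-[C-]#[O+]`

As the drawing has it, C4-H5 forms while Ru5-H5 breaks. What happens here is the shift of a hydride from a pincer complex of ruthenium to a carbonyl group, as far as the ion pair. The two molecules make up one complex at the start. Both geometries and energies rest on a neural network potential, OrbMol v2.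

What sits on the metal? The ligands of Ru5 at the start include carbon monoxide and an amine pincer with two diisopropylphosphino arms. You also find H5 and a further hydride on Ru5, and the amine nitrogen N3 of the pincer carries H3. The partner is a ketone: C4 bears O6 and belongs to a six-membered ring fused to a benzene ring. That same ring holds an ether oxygen, and the ring carbon next to C4 carries a thienyl group. Where does the step stop? The drawing leaves it out, but at the end H5 is still held by Ru5 as well. H3 stays on N3, and at the end it holds O6 in an ion pair, and its own move was not followed. No bond lengths are given for the start and the end, as too few were checked.

The forecaster saw the drawing, the kind of step, the method and a note on the starting form, and no number. The forecaster reasoned that the hydrides opposite each other on the metal made H5 unusually hydridic, and it judged that the electron-rich phosphine arms more than made up for what carbon monoxide withdrew. It expected H5 to leave easily, with no site opening first, as the transfer happened outside the metal's inner shell. It also expected H3 to hold O6 by a hydrogen bond, polarising the carbonyl and increasingly stabilising the growing alkoxide. It weighed conjugation with the ring bearing the ether oxygen and the hindrance from the neighbouring stereocentre against slight help from the electron-withdrawing ring oxygen and thienyl group, and it settled on a low but not negligible barrier. It reasoned that charge separation in the gas phase was costly, but that the tight contact pair recovered most of the cost and the cationic metal kept a strongly donating hydride, and it expected the product to lie slightly uphill. From that mildly uphill step it judged the saddle point roughly central and slightly late, with Ru5-H5 moderately stretched.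

Now set that forecast beside the calculation. What do you find for the moving hydride? At the saddle point C4-H5 is 1.60 Å, and the guess of 1.55 Å for C4-H5 at the saddle point proved 0.05 Å too short. At the saddle point Ru5-H5 is 1.77 Å, and on Ru5-H5 at the saddle point the forecaster gave 1.85 Å, which is 0.08 Å too long. And what of the partners around it? At the saddle point O6···H3 comes to 1.94 Å, and at the transition state N3-H3 is 1.03 Å. At the saddle point O6-C4 is 1.25 Å, and at the transition state Ru5-N3 comes to 2.18 Å. The angle Ru5-H5-C4 measures 144° in the transition structure, and the angle N3-H3-O6 measures 148° in the transition state.

Turn now to the energies. OrbMol v2 approximates ωB97M-V/def2-TZVPD; a small network trained at that level on similar steps corrected the electronic energies. Electronic energies include no zero-point energy, while a hydrogen moves in this step. How high is the climb? Numbers mean gas-phase electronic energy, measured from the first minimum. The step demands a climb of 8.8 kcal/mol to the saddle point. Only one starting conformer and arrangement of the partners was followed. The forecast of 9.0 kcal/mol for the barrier proved 0.2 kcal/mol too high. And where does the step finish? The second minimum sits 5.8 kcal/mol above the first, and the guess of 4.0 kcal/mol for end minus start turned out 1.8 kcal/mol too low. Just this one step of the cycle was calculated.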